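In `CCO[c:7]1nc[cH:1][n:4][n:5]1.Fc1ccccc1[C:2]#[CH:3]>>CCO[c:7]1nc[cH:1][c:2](-c2ccccc2F)[cH:3]1.[N:4]#[N:5]`, the bonds to make are C7-C3 and C1-C2, and the bonds to break are C7-N5 and N4-C1. As drawn, from left to right, this step is a Diels-Alder reaction of a triazine or pyridazine with an alkyne in which dinitrogen leaves in the same kinetic step. From the saddle point the path followed at this level leads down to the aromatic ring and dinitrogen and passes the bicyclic adduct's geometry without stopping at a minimum.

The left side holds two molecules. One is a triazine carrying an ethoxy group: a six-membered ring of three carbons and three nitrogens, two of the nitrogens being neighbours. The other is a terminal alkyne with a fluorophenyl ring on one end, the fluorine standing on the ring carbon next to the one that bears the alkyne. The right side also holds two molecules: dinitrogen and a pyridine, a six-membered ring of five carbons and one nitrogen.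

In the triazine, C7 stands between N5 and the unlabelled ring nitrogen, and it bears the oxygen of the ethoxy group. C1 bears a hydrogen and is bonded to N4. In the alkyne, C3 is the end carbon and bears a hydrogen, while C2 bears the fluorophenyl ring. The new bond C7-C3 ties the ethoxy-bearing carbon of the triazine to the hydrogen-bearing end of the alkyne. The new bond C1-C2 ties the hydrogen-bearing C1 to the aryl-bearing alkyne carbon. In the pyridine, C3 stands between C7 and C2, and C2 stands between C3 and C1. C3-C2, the triple bond of the alkyne, is a ring bond of the pyridine. With C7-N5 and N4-C1 lost, N4 and N5 make up the dinitrogen, and N5-N4 is its triple bond.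

Both levels are run on one set of geometries, from B3LYP-D3(BJ)/def2-SVP; the energies are electronic, in the gas phase; a reaction energy is the difference between the separate, relaxed molecules of the two sides. At B3LYP/def2-SVP this step's reaction energy is -93.3 kcal/mol; at B3LYP-D3(BJ)/def2-SVP it is -97.2 kcal/mol: a shift of -3.9 kcal/mol. Over 296 counted steps of this class, the shift has its median at -4.1 kcal/mol; -5.8 kcal/mol to -3.1 kcal/mol holds eight of ten; this step, one of those counted, lies inside that span. With a further step of this class in hand, the estimate of the reaction energy at B3LYP-D3(BJ)/def2-SVP is the value at B3LYP/def2-SVP less 4.1 kcal/mol, allowing 1.7 kcal/mol, that span's farthest reach from its median; such a margin covers the move from one level to the other and says nothing of the error left at the second. On this step: -93.3 kcal/mol less 4.1 kcal/mol gives -97.4 kcal/mol; at B3LYP-D3(BJ)/def2-SVP the calculation gives -97.2 kcal/mol; the difference, 0.2 kcal/mol, is inside the margin; taken over unchanged, the value at B3LYP/def2-SVP would lie 3.9 kcal/mol from the one at B3LYP-D3(BJ)/def2-SVP.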